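The bonds to be made and broken go by their atom labels in the reaction as drawn: `C[N-:5][N+:1]#[C:9]C(F)(F)F.Fc1c(F)c(F)c(C[C:2]#[CH:4])c(F)c1F>>C[n:5]1[n:1][c:9](C(F)(F)F)[cH:4][c:2]1Cc1c(F)c(F)c(F)c(F)c1F`. The step drawn here, read from left to right, is a 1,3-dipolar cycloaddition of a nitrile imine to an alkyne. Two bonds form, C9-C4 and N5-C2, and no bond is drawn as breaking outright. The nitrile imine has a chain of three heavy atoms, C9, N1 and N5: C9 is triply bonded to N1, N1 bears the formal positive charge, and N5, joined to N1 by a single bond, bears the formal negative charge. A methyl group stands on N5 and a trifluoromethyl group on C9. The alkyne is terminal: C4 carries the hydrogen, and C2 carries a methylene group that links it to a pentafluorophenyl ring, a benzene ring with fluorine on each of its five remaining positions. C9-N1 is a triple bond in the nitrile imine and a double bond in the product as written with alternating bonds, and C4-C2 has those same two drawn orders. The new C9-C4 bond joins the carbon bearing the trifluoromethyl group to the carbon bearing hydrogen; the new N5-C2 bond joins the methylated nitrogen to the carbon bearing the methylene group. The product has neither formal charge, and its new ring of five atoms runs N5, N1, C9, C4, C2. The methyl group and the methylene group stand on neighbouring ring atoms, N5 and C2. Barriers are heights above the separated molecules; the geometries are those optimised in the gas phase, and a solvent model enters by single-point energies on them; one level serves throughout, B3LYP-D3(BJ)/def2-SVP, and the energies are electronic. The barrier of this step is 2.7 kcal/mol in the gas phase, 4.9 kcal/mol in a conductor-like polarizable continuum model of acetonitrile: the change of medium shifts the barrier by +2.2 kcal/mol. Looking at all 341 counted steps of this class, the shift of the barrier has +2.1 kcal/mol as its median and +1.3 kcal/mol to +3.1 kcal/mol as the span of eight in ten; this step, itself counted, lies within that span. Where a further step of this class comes in, its barrier in the gas phase plus 2.1 kcal/mol stands for the one in the conductor-like model of acetonitrile, plus or minus 1.0 kcal/mol, the span's greatest distance from the median; that margin is on the change of medium alone. This step's barrier by the rule is 2.7 kcal/mol plus 2.1 kcal/mol, which is 4.8 kcal/mol, while the conductor-like model of acetonitrile gives 4.9 kcal/mol, and that leaves 0.1 kcal/mol, inside the margin; the barrier in the gas phase, left as it is, lies 2.2 kcal/mol from the value computed in the conductor-like model of acetonitrile.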